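The ring of atoms in which the bonds change has six members at the transition state of the step `C[c:9]1o[c:3](C)[cH:1][cH:6]1.COC[C:5](C)=[S:4]>>COC[C@:5]1(C)[C@@:9]2(C)O[C@:3](C)([CH:1]=[CH:6]2)[S:4]1`. As drawn, from left to right, this step is a hetero-Diels-Alder reaction of a diene with a thiocarbonyl compound. Going round that ring, C9, C6, C1 and C3 belong to the diene, and C5 and S4 belong to the thiocarbonyl compound. Two bonds form, C9-C5 and C3-S4, and they tie the two ends of the diene to the carbon and the sulfur of the partner. In the drawn product C5-S4 drops to a single bond, C6-C1 rises to a double bond, and C9-C6 and C1-C3 drop to single bonds, while the ring oxygen remains as a bridge between C9 and C3. The methoxymethyl group is the reference for the shape: the transition state is endo.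

How high is the barrier, counted from where, and how far does the figure depend on the level of the calculation? A first answer needs a convention. The setting, unless another is named: electronic energy, ωB97M-V/def2-TZVP//B3LYP-D3(BJ)/def2-SVP, the gas phase, with a barrier measured from the separated molecules. The calculation arrives at a barrier of 10.8 kcal/mol above the separated molecules, in electronic energy at ωB97M-V/def2-TZVP//B3LYP-D3(BJ)/def2-SVP in the gas phase.

The starting point of the count is the first open matter. For the same saddle point a second starting point yields a barrier of 17.3 kcal/mol above the complex of the two partners, in electronic energy at ωB97M-V/def2-TZVP//B3LYP-D3(BJ)/def2-SVP in the gas phase. The gap between the two zeros is also available at the level of the geometry optimisation. Counted from the complex of the two partners the barrier in electronic energy at B3LYP-D3(BJ)/def2-SVP in the gas phase is 9.7 kcal/mol higher than counted from the separated molecules. The depth of the complex is no sharp number here: in a double-zeta basis close partners borrow each other's basis functions, and that lowers both the complex and the transition state by a few kcal/mol against the separated molecules.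

The level of theory is the second open matter, and here the geometries stay fixed while the energy evaluation changes. Across this series, the barrier in electronic energy above the separated molecules in the gas phase, always with the saddle point and the minima on both sides as optimised at B3LYP-D3(BJ)/def2-SVP, comes to 6.9 kcal/mol at B3LYP-D3(BJ)/def2-SVP, 7.4 kcal/mol at B3LYP-D3(BJ)/6-31G(d), 11.3 kcal/mol at B3LYP-D3(BJ)/def2-TZVP, 12.3 kcal/mol at ωB97X-D/6-311+G(d,p) and 10.8 kcal/mol at ωB97M-V/def2-TZVP. Three comparisons against the geometries' own level remain. In the first, from B3LYP-D3(BJ)/def2-SVP to B3LYP-D3(BJ)/6-31G(d)//B3LYP-D3(BJ)/def2-SVP the barrier, counted from the separated molecules, moves by 0.5 kcal/mol: the two values count as about the same; both barriers are in electronic energy in the gas phase. In the second, from B3LYP-D3(BJ)/def2-SVP to B3LYP-D3(BJ)/def2-TZVP//B3LYP-D3(BJ)/def2-SVP the barrier, counted from the separated molecules, rises by 4.4 kcal/mol; both barriers are in electronic energy in the gas phase. In the third, from B3LYP-D3(BJ)/def2-SVP to ωB97X-D/6-311+G(d,p)//B3LYP-D3(BJ)/def2-SVP the barrier, counted from the separated molecules, rises by 5.4 kcal/mol; both barriers are in electronic energy in the gas phase.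

Where does the step lead? The step has a reaction energy that comes to 1.5 kcal/mol between the minima at the two ends of the path, in electronic energy at B3LYP-D3(BJ)/def2-SVP in the gas phase. It also has a reaction energy that comes to -5.8 kcal/mol between the minima at the two ends of the path, in electronic energy at ωB97M-V/def2-TZVP//B3LYP-D3(BJ)/def2-SVP in the gas phase.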